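I start with what is drawn. The diazo compound `COC(=O)[C:4](C#N)=[N+:7]=[N-:9]` has C4 bonded to N7, and N7 bonded to the terminal N9. C4 also carries a cyano group and a methyl ester group. The alkyne `COC[C:2]#[CH:5]` has a methoxymethyl group on C2 and a lone hydrogen on C5. Two bonds must form. C4-C2 forms and N9-C5 forms in the same step. The reacting atoms make a ring of five atoms, with the ester carbonyl group s-trans to the reacting C4-N7 double bond. The product `COC[C:2]1=[CH:5][N:9]=[N:7][C@:4]1(C#N)C(=O)OC` is a five-membered ring. In it C4 bears four non-hydrogen neighbours.

Now I need a height for the climb, and I take the estimate made from the structures alone. The forecaster reasoned that the cyano and ester groups make the dipole electron-poor. It reasoned that the alkyne is essentially unactivated, so the electronic matching would be only moderate. The forecaster thought that the two groups also stabilise the diazo reactant, which should push the barrier up and reduce the driving force. Bending two linear fragments into the ring geometry was expected to cost energy as well. For the reaction energy, the forecaster argued that trading two pi bonds for two sigma bonds should release energy. It expected that release to be tempered by the lost stabilisation of the dipole.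

Before any energy I fix my convention: unless something else is named, an energy here is an electronic energy at ωB97M-V/def2-TZVP on geometries from B3LYP-D3(BJ)/def2-SVP in the gas phase, and a barrier is counted from the separated molecules. For this saddle point the calculation finds a barrier in electronic energy above the separated molecules at ωB97M-V/def2-TZVP//B3LYP-D3(BJ)/def2-SVP in the gas phase that comes to 20.6 kcal/mol. The blind forecast of 20.0 kcal/mol for the barrier in electronic energy above the separated molecules at ωB97M-V/def2-TZVP//B3LYP-D3(BJ)/def2-SVP in the gas phase lies 0.6 kcal/mol under the calculated value and counts as a hit. On the energy of the whole step, the blind forecast of -33.0 kcal/mol for the reaction energy in electronic energy between the separate, relaxed molecules of the two sides at ωB97M-V/def2-TZVP//B3LYP-D3(BJ)/def2-SVP in the gas phase lies 11.0 kcal/mol over the calculated value.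

That was one kind of barrier. I go through the others in turn. Zero-point energy comes next: going from electronic energy to electronic energy with zero-point energy at B3LYP-D3(BJ)/def2-SVP in the gas phase moves the barrier, counted from the separated molecules, by 0.6 kcal/mol, which counts as about the same. Then the thermal step: going from electronic energy to enthalpy at B3LYP-D3(BJ)/def2-SVP in the gas phase moves the barrier, counted from the separated molecules, by 0.3 kcal/mol, which counts as about the same. Now free energy. The free energy of activation is the difference in Gibbs energy between the saddle point and the starting molecules, with both the enthalpy and the entropy term counted at a stated temperature and standard state. I commit to the harmonic version at once: going from electronic energy to free energy (harmonic, 1 atm) at B3LYP-D3(BJ)/def2-SVP in the gas phase raises the barrier, counted from the separated molecules, by 13.0 kcal/mol. As an absolute height I get a barrier in free energy (harmonic, 1 atm) above the separated molecules at ωB97M-V/def2-TZVP//B3LYP-D3(BJ)/def2-SVP in the gas phase that comes to 33.7 kcal/mol. Next I change the treatment of the low modes and arrive at a barrier in free energy (low modes after Grimme, 1 atm) above the separated molecules at ωB97M-V/def2-TZVP//B3LYP-D3(BJ)/def2-SVP in the gas phase that comes to 34.8 kcal/mol. The remaining choice is the standard state, and with it the same saddle point has a barrier in free energy (low modes after Grimme, 1 M) above the separated molecules at ωB97M-V/def2-TZVP//B3LYP-D3(BJ)/def2-SVP in the gas phase that comes to 32.9 kcal/mol.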